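As drawn, both reactions start from the same bromodiene, `[CH2:4]=[CH:6][C:3](=[CH2:7])Br`, whose bromine sits on the inner carbon C3, next to the terminal methylene C7. Its partner is an aldehyde: `O=Cc1ncco1` in one member and `CC(=O)OCC=O` in the other. The oxazol-2-yl member runs as `Br[C:3]([CH:6]=[CH2:4])=[CH2:7].c1coc([CH:9]=[O:2])n1>>Br[C:3]1=[CH:6][CH2:4][C@@H:9](c2ncco2)[O:2][CH2:7]1`. C4 joins C9, C7 joins O2, and a six-membered ring closes. The two members differ in one group, and it stands on C9, an atom that gains a bond. In the oxazol-2-yl member, C9 carries a ring carbon lying between the ring oxygen and the ring nitrogen. In the acetoxymethyl member, a methylene stands between C9 and the ester oxygen.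

From these structures the forecaster reasoned that the diene would act as the electron-rich partner and the carbonyl as the electron-poor one. It reasoned that a group pulling electron density away from C9 should lower the barrier. The forecaster judged that the acetoxymethyl group would act only through the bond framework. The forecaster expected the oxazol-2-yl group to lower the energy of the empty carbonyl orbital and to make C9 a better acceptor for C4. Some conjugation between that ring and the carbonyl should be lost as C9 pyramidalizes, and that loss was expected to cost part of the advantage. The forecaster expected the oxazol-2-yl member to have the lower barrier and guessed a figure for the gap.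

The setting, unless another is named: electronic energy, ωB97M-V/def2-TZVP//B3LYP-D3(BJ)/def2-SVP, the gas phase, with a barrier measured from the separated molecules. On the ordering of the two barriers, the blind forecast that the oxazol-2-yl member would have the lower barrier holds: the barrier in electronic energy above the separated molecules at ωB97M-V/def2-TZVP//B3LYP-D3(BJ)/def2-SVP in the gas phase for the acetoxymethyl member, 24.7 kcal/mol, is higher than that for the oxazol-2-yl member, 23.6 kcal/mol. The blind forecast of 2.0 kcal/mol for the gap by which the oxazol-2-yl member would lie below the other, both barriers taken in electronic energy above the separated molecules at ωB97M-V/def2-TZVP//B3LYP-D3(BJ)/def2-SVP in the gas phase, came out 0.9 kcal/mol too large, which counts as a hit. In the calculation, the barrier in electronic energy above the separated molecules at ωB97M-V/def2-TZVP//B3LYP-D3(BJ)/def2-SVP in the gas phase of the oxazol-2-yl member lies 1.1 kcal/mol below that of the acetoxymethyl member.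

Now the two transition states, taken one bond at a time. In both members the reacting atoms form a ring of six atoms, and the shape is endo. The bond to ask about at once is C4-C9, the new bond at the atom that carries the varied group. C4-C9 at the transition state of the acetoxymethyl member, 2.04 Å, is shorter than that bond at the transition state of the oxazol-2-yl member, 2.09 Å. C7-O2 is the new bond at O2, the atom next to C9. C7-O2 at the transition state of the acetoxymethyl member, 2.02 Å, is longer than that bond at the transition state of the oxazol-2-yl member, 1.95 Å.

To compare how far each bond has come, one measure is needed: by bond order is meant the Wiberg bond order in the IAO basis, at B3LYP-D3(BJ)/def2-SVP. On that measure, the two members are about the same in the share of its change in bond order that C4-C9 has made and the share of its change in bond order that C7-O2 has made, all at the transition state. The oxazol-2-yl member can be read by itself as well. C4-C9 and C7-O2 are about equally far along at the transition state of the oxazol-2-yl member. Along the path as a whole, the transition state is central in both members.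

The step ends in the ring, `BrC1=CC[C@@H](c2ncco2)OC1` for the oxazol-2-yl member and `CC(=O)OC[C@H]1CC=C(Br)CO1` for the acetoxymethyl member. The reaction energy in electronic energy between the separate, relaxed molecules of the two sides at ωB97M-V/def2-TZVP//B3LYP-D3(BJ)/def2-SVP in the gas phase for the acetoxymethyl member, -30.0 kcal/mol, and that for the oxazol-2-yl member, -29.2 kcal/mol, are about the same. Back at the barriers, the barrier in electronic energy above the separated molecules at B3LYP-D3(BJ)/def2-SVP in the gas phase for the acetoxymethyl member, 18.9 kcal/mol, and that for the oxazol-2-yl member, 18.6 kcal/mol, are about the same.

Which distance at the transition state goes along with the barrier in this pair?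

In this pair the lower barrier in electronic energy above the separated molecules at ωB97M-V/def2-TZVP//B3LYP-D3(BJ)/def2-SVP in the gas phase goes with the shorter C7-O2 distance at the transition state.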